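What could the forecaster see, and what could it not? It saw the structures and the bonds that change. It saw no number of the calculation. The step as drawn is `COC(=O)[C:8]1=[C:4](OC(C)C)[O:2][C:1](=[O:7])[C:6]1=[O:9]>>COC(=O)[C:8]([C:4](OC(C)C)=[O:2])=[C:6]=[O:9].[C-:1]#[O+:7]`. As drawn, from left to right, this step is a loss of carbon monoxide from a furan-2,3-dione to an alpha-oxoketene.

What does the drawing itself settle? The reactant is a five-membered ring with two adjacent carbonyl carbons. C1 carries O7 and is bonded to O2 and to C6. C6 carries O9. The double bond of the ring joins C4 and C8; C4 bears the isopropoxy group and C8 bears the methyl ester group. O2-C1 and C1-C6 break, and C1 departs with O7 as carbon monoxide. In the open product, O2-C4 rises to a double bond, C8-C4 drops to a single bond and C6-C8 rises to a double bond; in the carbon monoxide, C1-O7 rises to a triple bond. The drawing gives no length and no height of a barrier.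

For those the forecaster had to reason. The forecaster reasoned that a bond between two carbonyl carbons would already be weak and polarized. It expected C1-C6 to stretch well ahead of O2-C1. It thought that O2-C1 should lag and stretch less on account of partial ester character. The forecaster argued that the loss of carbon monoxide should cost energy. That cost should push the saddle point past the midpoint in energy, while the bonds would still be partly intact. The forecaster judged the transition state central overall. It reasoned that the methyl ester group should conjugate with the growing ketene. It thought that the isopropoxy group should let C4 relax into a stabilized ester. Both effects were expected to keep the barrier near the lower end of its range.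

What has to be known first is how long each breaking bond is at the saddle point. The calculation starts from O2-C1 at 1.42 Å at the reactant end of the path and reaches O2-C1 at 2.06 Å at the transition state. The forecast of 1.70 Å for O2-C1 came out 0.36 Å too short. The second breaking bond begins as C1-C6 at 1.56 Å at the reactant end of the path and stands as C1-C6 at 2.05 Å at the transition state. The forecast of 2.10 Å for C1-C6 came out 0.05 Å too long, which counts as a hit.

A length leaves open how much of a bond remains, and that needs a measure of its own. Here, by bond order is meant the Wiberg bond order in the IAO basis, by charge the IAO charge, at B3LYP-D3(BJ)/def2-SVP. The saddle point has O2-C1 with a bond order of 0.24 at the transition state and C1-C6 with a bond order of 0.38. O2-C1 has made 74% of its change in bond order, and C1-C6 has made 57% of its change in bond order. The guess that C1-C6 would stretch well ahead of O2-C1 does not hold: O2-C1 is further along. The two breaking bonds have made 65% of their change in bond order on average, with a synchronicity of 0.87 at the transition state. The blind forecast that the transition state would be central does not hold: this is a late transition state.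

What do the neighbouring bonds look like there? Around the two breaking bonds stand O2-C4 with a bond order of 1.53 at the transition state, C6-C8 with a bond order of 1.39 and C8-C4 with a bond order of 1.09. The departing unit has C1-O7 with a bond order of 2.39, and the ketene end has C6-O9 with a bond order of 1.97.

And the charges on the atoms involved? The departing carbon goes from C1 with a charge of 0.47 e at the reactant end of the path to C1 with a charge of 0.28 e at the transition state. For the ring oxygen the calculation has O2 with a charge of -0.33 e at the reactant end of the path and then O2 with a charge of -0.45 e at the transition state. The path runs in one stage.

The remaining question is the energy. Here, unless something else is named, an energy here is an electronic energy at PBE0-D3(BJ)/def2-SVP on geometries from B3LYP-D3(BJ)/def2-SVP in the gas phase, and a barrier is counted from the minimum at the reactant end of the path. For the whole step the calculation returns a reaction energy in electronic energy between the minima at the two ends of the path at PBE0-D3(BJ)/def2-SVP//B3LYP-D3(BJ)/def2-SVP in the gas phase that comes to 15.3 kcal/mol. To get across, the path must pass a 26.6 kcal/mol barrier in electronic energy above the minimum at the reactant end of the path at PBE0-D3(BJ)/def2-SVP//B3LYP-D3(BJ)/def2-SVP in the gas phase. The blind forecast of 30.0 kcal/mol for the barrier in electronic energy above the minimum at the reactant end of the path at PBE0-D3(BJ)/def2-SVP//B3LYP-D3(BJ)/def2-SVP in the gas phase came out 3.4 kcal/mol too high. With the geometries unchanged, a better level, ωB97M-V/def2-TZVP, gives this step a barrier of 20.1 kcal/mol and a reaction energy of +1.1 kcal/mol.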